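`Clc1ccccc1[S@:1]([S:2][CH3:9])=[O:6]`

A: S1 carries an ortho-chlorophenyl ring and O6, and its neighbour S2 carries the methyl carbon C9, which holds H9. The step as drawn is `Clc1ccccc1[S@:1]([S:2][CH3:9])=[O:6]>>[CH2:9]=[S:2].Clc1ccccc1[S:1][OH:6]`.

B: Which bonds change?

A: H9-O6 forms, H9-C9 breaks and S2-S1 breaks. C9-S2 rises to a double bond, and S1-O6 drops to a single bond. The reacting atoms form a ring of five atoms at the transition state.

B: What kind of step is that?

A: As drawn, from left to right, this step is a syn elimination of a thiosulfinate over five centres, giving a thiocarbonyl compound and a sulfenic acid.

B: What would one expect from the structures alone?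

A: The forecaster reasoned that the methyl carbon would give no help to the transfer of H9. O6 should be a reasonably basic acceptor. The forecaster expected the chlorinated ring to weaken S2-S1 slightly and to lower the barrier a little. The forecaster argued that a nearly linear transfer could not be reached in so small a ring.

B: And the overall energy?

A: The forecaster reasoned that the new pi bond of C9-S2 would recover much less than the breaking S2-S1 and H9-C9 bonds would lose. The forecaster expected H9-O6 to give part of that back, and it concluded that the step would still cost energy.

B: Now to the calculation. On what terms do we count?

A: The level is ωB97M-V/def2-TZVP//B3LYP-D3(BJ)/def2-SVP in the gas phase, the energies are given in electronic energy and a barrier is counted from the reactant at its lowest located minimum, unless something else is named.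

B: How high is the saddle point?

A: The calculation gives a barrier of 28.4 kcal/mol in electronic energy above the reactant at its lowest located minimum at ωB97M-V/def2-TZVP//B3LYP-D3(BJ)/def2-SVP in the gas phase. The blind forecast of 32.0 kcal/mol for the barrier in electronic energy above the reactant at its lowest located minimum at ωB97M-V/def2-TZVP//B3LYP-D3(BJ)/def2-SVP in the gas phase lies 3.6 kcal/mol over the calculated value.

B: Does that number depend on the functional and basis set?

A: Level after level on the same structures (the saddle point and the minima on both sides, from B3LYP-D3(BJ)/def2-SVP), the barrier in electronic energy above the reactant at its lowest located minimum in the gas phase reads 17.5 kcal/mol at B3LYP-D3(BJ)/def2-SVP, 25.3 kcal/mol at B3LYP-D3(BJ)/def2-TZVP, 26.4 kcal/mol at M06-2X/def2-TZVP, 25.9 kcal/mol at PBE0-D3(BJ)/def2-TZVP and 28.4 kcal/mol at ωB97M-V/def2-TZVP.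

B: Take the geometry's own level as the reference. What does the larger basis set do with the same functional?

A: In electronic energy in the gas phase, the change from B3LYP-D3(BJ)/def2-SVP to B3LYP-D3(BJ)/def2-TZVP//B3LYP-D3(BJ)/def2-SVP raises the barrier, counted from the reactant at its lowest located minimum, by 7.8 kcal/mol.

B: And the other two functionals?

A: In electronic energy in the gas phase, the change from B3LYP-D3(BJ)/def2-SVP to M06-2X/def2-TZVP//B3LYP-D3(BJ)/def2-SVP raises the barrier, counted from the reactant at its lowest located minimum, by 8.9 kcal/mol. Next, in electronic energy in the gas phase, the change from B3LYP-D3(BJ)/def2-SVP to PBE0-D3(BJ)/def2-TZVP//B3LYP-D3(BJ)/def2-SVP raises the barrier, counted from the reactant at its lowest located minimum, by 8.4 kcal/mol.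

B: What happens once a continuum surrounds the molecule?

A: Going from the gas phase to a conductor-like polarizable continuum model of acetonitrile at B3LYP-D3(BJ)/def2-SVP, in electronic energy, raises the barrier, counted from the reactant at its lowest located minimum, by 1.1 kcal/mol.

B: And the second model of that solvent?

A: Going from the gas phase to the SMD (solvation model based on density) continuum model of acetonitrile at B3LYP-D3(BJ)/def2-SVP, in electronic energy, moves the barrier, counted from the reactant at its lowest located minimum, by 0.6 kcal/mol: the two values count as about the same.

B: What about the other solvent, under its two models?

A: Going from the gas phase to a conductor-like polarizable continuum model of toluene at B3LYP-D3(BJ)/def2-SVP, in electronic energy, moves the barrier, counted from the reactant at its lowest located minimum, by 0.6 kcal/mol: the two values count as about the same. Then, going from the gas phase to the SMD (solvation model based on density) continuum model of toluene at B3LYP-D3(BJ)/def2-SVP, in electronic energy, moves the barrier, counted from the reactant at its lowest located minimum, by 0.2 kcal/mol: the two values count as about the same.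

B: Where does the step lead?

A: The path closes with a reaction energy of 12.0 kcal/mol in electronic energy between the minima at the two ends of the path at B3LYP-D3(BJ)/def2-SVP in the gas phase. The same path shows a reaction energy of 21.1 kcal/mol in electronic energy between the minima at the two ends of the path at ωB97M-V/def2-TZVP//B3LYP-D3(BJ)/def2-SVP in the gas phase. The calculation adds a reaction energy of 24.7 kcal/mol in electronic energy between the separate, relaxed molecules of the two sides at ωB97M-V/def2-TZVP//B3LYP-D3(BJ)/def2-SVP in the gas phase. The blind forecast of 15.0 kcal/mol for the reaction energy in electronic energy between the separate, relaxed molecules of the two sides at ωB97M-V/def2-TZVP//B3LYP-D3(BJ)/def2-SVP in the gas phase lies 9.7 kcal/mol under the calculated value.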